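`CC(=O)[C:1]#[N+:4][O-:3].CO[C:6]#[CH:8]`

An acetyl group sits on C1, the carbon end of the nitrile oxide, and a methoxy group sits on C6 of the alkyne, whose other carbon, C8, carries one hydrogen: `CC(=O)[C:1]#[N+:4][O-:3].CO[C:6]#[CH:8]>>CO[c:6]1[c:1](C(C)=O)[n:4][o:3][cH:8]1`. As drawn, from left to right, this step is a 1,3-dipolar cycloaddition of a nitrile oxide to an alkyne. In the nitrile oxide, C1 is bonded to N4 and N4 to O3, with a formal plus charge on N4 and a formal minus charge on O3. Two bonds form. C1-C6 is a new bond between the carbon bearing the acetyl group and the carbon bearing the methoxy group. O3-C8 is a new bond between the oxygen of the nitrile oxide and the alkyne carbon bearing the hydrogen. C1-N4 is a triple bond in the nitrile oxide and a double bond in the product, and C6-C8 is a triple bond in the alkyne and a double bond in the product. The product is a neutral five-membered ring of C1, N4, O3, C8 and C6, an isoxazole with no formal charges. All barriers rest on electronic energies from B3LYP-D3(BJ)/def2-SVP; the zero of every barrier is the separated molecules; every structure stays as optimised in the gas phase; a solvent model changes the energy alone. This step has a barrier of 10.4 kcal/mol in the gas phase and one of 11.9 kcal/mol in a conductor-like polarizable continuum model of toluene, and the shift is +1.5 kcal/mol. In the class as counted, 285 steps, the median of the shifts is +1.1 kcal/mol, and +0.6 kcal/mol to +1.6 kcal/mol is the span of eight in ten; this step belongs to those counted and lies within that span. Should a further step of the class come up, add 1.1 kcal/mol to the value in the gas phase, and the result estimates that step's barrier in the conductor-like model of toluene; the margin on that is 0.5 kcal/mol, the farthest that the span runs from its median; what the margin covers is the shift's spread among the counted steps, not a model's error. Worked through for this step, 10.4 kcal/mol plus 1.1 kcal/mol equals 11.5 kcal/mol; computed in the conductor-like model of toluene, the barrier is 11.9 kcal/mol, and that leaves 0.4 kcal/mol, inside the margin; with nothing added the gap would be 1.5 kcal/mol.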